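In `[Br-:2].C[N+:9](C)(Cc1ccc(C#N)cc1)[CH3:5]>>[Br:2][CH3:5].C[N:9](C)Cc1ccc(C#N)cc1`, Br2-C5 has to form and C5-N9 has to break. The step drawn here, read from left to right, is a bimolecular nucleophilic substitution at an onium salt by an anion.

On the left stand a bromide anion, `[Br-:2]`, and a cation, `C[N+:9](C)([CH3:5])Cc1ccc(C#N)cc1`. The cation is built around N9, which carries the formal positive charge and four bonds to carbon. Three of these go to methyl groups, and the fourth goes to a benzylic methylene. That methylene is attached to a benzene ring of six carbons, and the ring bears a cyano group in the para position. C5 is the carbon of one of the three methyl groups. It carries three hydrogens on both sides of the arrow, and its fourth bond is the one that changes partner, from N9 to Br2. The formal negative charge of the left side sits on Br2.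

On the right stand two neutral molecules. One is `[CH3:5][Br:2]`, in which Br2 is bonded to C5. The other is `C[N:9](C)Cc1ccc(C#N)cc1`, a tertiary amine in which N9 keeps two methyl groups and the benzylic group and carries a lone pair in place of the formal charge. The ring, the cyano group and the benzylic methylene appear unchanged on both sides of the arrow. So a cation and an anion on the left become a pair of uncharged molecules on the right.

With the structures in place, the path can be followed from the reactant end. Unless something else is named, an energy here is an electronic energy at B3LYP-D3(BJ)/ma-def2-SVP (with p functions on hydrogen) in a conductor-like polarizable continuum model of acetonitrile and a barrier is counted from the complex of the two partners; the geometries were optimised in that medium too. The bond orders are of Wiberg's kind, in the IAO basis. On the computed path, the atoms to watch are Br2, C5 and N9: once 4% of the stretch of the path in which the bonds change lies behind, the electronic energy at B3LYP-D3(BJ)/ma-def2-SVP (with p functions on hydrogen) in a conductor-like polarizable continuum model of acetonitrile has come to 8.3 kcal/mol above the complex of the two partners; Br2-C5 measures 2.86 Å (bond order 0.06), C5-N9 measures 1.60 Å (0.87).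

Along the path the bonds change in one stage. Where does the transition state lie? In the calculation, the transition state is reached at 64% of the stretch of the path in which the bonds change. Judged by how far the bond changes have come at the transition state, 66% on average (under 40% early, over 60% late), the transition state is late; the per cent of the stretch says where it lies on the way, which is another measure.

How high does the transition state stand? The calculation finds a barrier of 34.6 kcal/mol at B3LYP-D3(BJ)/ma-def2-SVP (with p functions on hydrogen) in a conductor-like polarizable continuum model of acetonitrile, in electronic energy, above the complex of the two partners, and beside it a barrier of 37.2 kcal/mol at ωB97M-V/def2-TZVP//B3LYP-D3(BJ)/ma-def2-SVP (with p functions on hydrogen) in a conductor-like polarizable continuum model of acetonitrile, in electronic energy, above the complex of the two partners.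

The bonds to read once more are Br2-C5 and C5-N9: once 76% of the stretch of the path in which the bonds change lies behind, the electronic energy at B3LYP-D3(BJ)/ma-def2-SVP (with p functions on hydrogen) in a conductor-like polarizable continuum model of acetonitrile has come to 33.5 kcal/mol above the complex of the two partners; Br2-C5 measures 2.23 Å (bond order 0.74), C5-N9 measures 2.35 Å (0.18). The path goes on beyond the point at 76% of that stretch: the energy there is still 5.7 kcal/mol above the minimum at the product end of the path. The calculation gives a reaction energy of 27.8 kcal/mol at B3LYP-D3(BJ)/ma-def2-SVP (with p functions on hydrogen) in a conductor-like polarizable continuum model of acetonitrile, in electronic energy, between the minima at the two ends of the path.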